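We start from the bonds that change, reading them off the drawing: `[O:9]=[N:2][C:7](=[CH2:5])[NH2:8]>>[O-:9][N+:2](=[C:7]=[CH2:5])[NH2:8]`. On the left a nitroso group and an amino group sit on the same carbon of a terminal alkene. On the right the amino group sits on the nitrogen of the former nitroso group, which now carries a formal positive charge beside an oxide oxygen and is drawn with cumulated double bonds out to the methylene end. N8-N2 forms and C7-N8 breaks.

The Wiberg bond orders (IAO basis, at B3LYP-D3(BJ)/def2-SVP) of the bonds that change, each at the reactant end of the path, at the transition state and at the product end: N8-N2 0.04, 0.48, 0.92; C7-N8 1.20, 0.38, 0.02; N2-O9 1.79, 1.49, 1.28; C7-N2 1.06, 1.46, 1.58; C7-C5 1.64, 1.84, 2.00.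

C7-N8 is the link between the amino nitrogen and the central alkene carbon, and N8-N2 is the new link from that same amino nitrogen to the nitroso nitrogen. In the calculation, among the bonds that form or break the one furthest along at the transition state is C7-N8, which breaks, at 70% of its change in bond order; the one least far along is N8-N2, which forms, at 50%. C7-N8 makes up 69% of the stretching of the two forming and breaking bonds in the transition state's imaginary mode (783i cm-1): the largest share.

The IAO charges on the labelled atoms, at B3LYP-D3(BJ)/def2-SVP, in e, again at the reactant end of the path, the transition state and the product end: O9 -0.27, -0.36, -0.50; N2 0.05, 0.18, 0.34; N8 -0.49, -0.49, -0.46; C7 0.19, 0.21, 0.07; C5 -0.33, -0.41, -0.30.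

N2 is the nitroso nitrogen, placed between the oxygen O9 and the carbon C7, and it is the atom that receives the amino group. By the computed charges, among the labelled atoms N2 has become more positive by 0.13 e on the way to the transition state, more than any other. The larger part of the shift in charge on the labelled atoms takes place after the transition state. Added up over the changing bonds that end at one atom, the Wiberg orders at the reactant end of the path, at the transition state and at the product end come to: N2 (N8-N2, N2-O9 and C7-N2): 2.89, 3.43, 3.78, at the transition state neither lowest nor highest by as much as 0.10.

For the amino group's passage from C7 to N2 we find a barrier in electronic energy above the minimum at the reactant end of the path at ωB97M-V/def2-TZVP//B3LYP-D3(BJ)/def2-SVP in the gas phase that comes to 93.0 kcal/mol.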